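Let us start with what the board shows before any energy enters. Here is the trifluoromethyl member as drawn: `CC[C:8]#[N+:3][O-:5].C/[CH:2]=[CH:1]/C(F)(F)F>>CC[C:8]1=[N:3][O:5][C@H:1](C(F)(F)F)[C@H:2]1C`. The nitrile oxide `CC[C:8]#[N+:3][O-:5]` is the same in both reactions, and its two ends, C8 and O5, are the atoms that attach to the alkene. The alkene carries a methyl group on C2 and the group we vary on C1. In the nitro member the alkene is `C/[CH:2]=[CH:1]/[N+](=O)[O-]`, with a nitro group on C1 where the other member has the trifluoromethyl group. Two new bonds form, C8-C2 and O5-C1, and a ring of five atoms closes, while C2-C1 drops to a single bond and C8-N3 drops from a triple to a double bond. The varied group therefore sits directly on an atom that takes a new bond, and the neighbouring C2 takes the other one.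

What should that one change do? The forecaster reasoned that the nitro group would pull density out of the double bond through conjugation and lower the alkene's empty orbital sharply. It expected that orbital to have its coefficient concentrated on C2, the carbon that meets C8. The forecaster thought that the trifluoromethyl group would withdraw only inductively and would polarize the bond to a lesser degree. It also expected the nitro group to weaken the double bond, with less energy needed to bend the alkene toward the transition state. The forecaster concluded that the nitro member would have the lower barrier. It also guessed a size for the gap between the two barriers.

Unless the sentence names something else, read every energy as electronic energy at ωB97M-V/def2-TZVP on geometries from B3LYP-D3(BJ)/def2-SVP in the gas phase and every barrier as measured from the separated molecules. The blind forecast that the nitro member would have the lower barrier holds: the barrier in electronic energy above the separated molecules at ωB97M-V/def2-TZVP//B3LYP-D3(BJ)/def2-SVP in the gas phase for the trifluoromethyl member, 14.7 kcal/mol, is higher than that for the nitro member, 12.9 kcal/mol. On the size of the gap, the blind forecast of 3.0 kcal/mol for the gap by which the nitro member would lie below the other, both barriers taken in electronic energy above the separated molecules at ωB97M-V/def2-TZVP//B3LYP-D3(BJ)/def2-SVP in the gas phase, came out 1.2 kcal/mol too large, which counts as a hit. Going from the nitro group to the trifluoromethyl group on C1, the barrier in electronic energy above the separated molecules at ωB97M-V/def2-TZVP//B3LYP-D3(BJ)/def2-SVP in the gas phase of the trifluoromethyl member lies 1.8 kcal/mol above that of the nitro member. For comparison, the barrier in electronic energy above the separated molecules at B3LYP-D3(BJ)/def2-SVP in the gas phase for the trifluoromethyl member, 10.1 kcal/mol, is higher than that for the nitro member, 7.9 kcal/mol.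

Now we look at each transition state, one bond at a time. The bond orders are of Wiberg's kind, in the IAO basis, at B3LYP-D3(BJ)/def2-SVP. We start at the carbon that carries the varied group, with its bond to O5, and we keep the bond at its neighbour in view. The optimised structure of the trifluoromethyl member has C8-C2 at 2.17 Å and O5-C1 at 2.30 Å at the transition state of the trifluoromethyl member. The nitro member has C8-C2 at 2.09 Å and O5-C1 at 2.32 Å at the transition state of the nitro member. The two members are about the same in the O5-C1 distance and the mean share of their change in bond order that the two forming bonds have made, all at the transition state. Now we move to C2, next to the varied group, where C8-C2 at the transition state of the nitro member, 2.09 Å, is shorter than that bond at the transition state of the trifluoromethyl member, 2.17 Å. Within the nitro member, at the transition state of the nitro member, O5-C1 is less advanced than C8-C2. On how evenly the two new bonds are forming, the synchronicity at the transition state of the trifluoromethyl member, 0.85, is larger than that at the transition state of the nitro member, 0.74. As for the place of the saddle point along the path, the transition state is early in both members. The step ends in the ring, and the reaction energy in electronic energy between the separate, relaxed molecules of the two sides at ωB97M-V/def2-TZVP//B3LYP-D3(BJ)/def2-SVP in the gas phase for the nitro member, -48.1 kcal/mol, and that for the trifluoromethyl member, -48.0 kcal/mol, are about the same.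

And the C8-C2 distance at the transition state, does it go along with the barrier in this pair?

In this pair the lower barrier in electronic energy above the separated molecules at ωB97M-V/def2-TZVP//B3LYP-D3(BJ)/def2-SVP in the gas phase goes with the shorter C8-C2 distance at the transition state.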